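Begin with the drawing, and look at which groups sit on the reacting atoms. Here is the 2-chlorophenyl member: `CC(=O)O/[CH:4]=[CH:9]/[CH:1]=[CH2:8].Clc1ccccc1[CH:2]=[O:6]>>CC(=O)O[C@@H:4]1[CH:9]=[CH:1][CH2:8][C@H:2](c2ccccc2Cl)[O:6]1`. You can see an ester oxygen on C4, a bare methylene end at C8, and the aldehyde offering C2 and O6. C8-C2 and C4-O6 are the two bonds that form, so a six-membered ring closes, and C1-C9 rises to a double bond, while C1-C8, C4-C9 and C2-O6 drop to single bonds.

What do we change? Only the group on C2, an atom of the new C8-C2 bond. The 2-chlorophenyl ring stands there in one member, and the difluoromethyl group stands there in the other, with the aldehyde `O=CC(F)F`. The diene stays untouched.

What would you say from the structures alone? The forecaster reasoned that the difluoromethyl group would withdraw strongly through its bonds and would give the carbonyl no conjugation. It expected that carbonyl to be a markedly better acceptor. The forecaster argued that the aryl ring would conjugate with its carbonyl and would offset part of the pull of the chlorine. The forecaster expected the difluoromethyl member to have the lower barrier, and it guessed a definite gap between the two.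

Now for the energies: what follows is electronic energy at ωB97M-V/def2-TZVP on geometries from B3LYP-D3(BJ)/def2-SVP in the gas phase, with each barrier counted from the separated molecules, wherever nothing else is named. The blind forecast that the difluoromethyl member would have the lower barrier holds: the barrier in electronic energy above the separated molecules at ωB97M-V/def2-TZVP//B3LYP-D3(BJ)/def2-SVP in the gas phase for the difluoromethyl member, 14.3 kcal/mol, is lower than that for the 2-chlorophenyl member, 17.9 kcal/mol. As for the size of that gap, the blind forecast of 4.0 kcal/mol for the gap by which the difluoromethyl member would lie below the other, both barriers taken in electronic energy above the separated molecules at ωB97M-V/def2-TZVP//B3LYP-D3(BJ)/def2-SVP in the gas phase, came out 0.4 kcal/mol too large, which counts as a hit. Hold on to this as you go to the two transition states: the barrier in electronic energy above the separated molecules at ωB97M-V/def2-TZVP//B3LYP-D3(BJ)/def2-SVP in the gas phase of the difluoromethyl member lies 3.6 kcal/mol below that of the 2-chlorophenyl member.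

A word on terms: by bond order is meant the Wiberg bond order in the IAO basis, at B3LYP-D3(BJ)/def2-SVP. Which bond do you ask about now? Take C8-C2, at the carbon that carries the changed group. The share of its change in bond order that C8-C2 has made at the transition state of the 2-chlorophenyl member, 48%, and that at the transition state of the difluoromethyl member, 46%, are about the same. And what of C4-O6, the bond to the aldehyde oxygen? The share of its change in bond order that C4-O6 has made at the transition state of the 2-chlorophenyl member, 34%, is larger than that at the transition state of the difluoromethyl member, 25%. Take the difluoromethyl member alone: at the transition state of the difluoromethyl member, C8-C2 is further along than C4-O6. Now look at the two forming bonds as a pair: the mean share of their change in bond order that the two forming bonds have made at the transition state of the 2-chlorophenyl member, 41%, is larger than that at the transition state of the difluoromethyl member, 35%. How evenly do they change? The synchronicity at the transition state of the 2-chlorophenyl member, 0.84, is larger than that at the transition state of the difluoromethyl member, 0.70.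

Where on the path do the saddle points stand? The transition state of the 2-chlorophenyl member is central, and the transition state of the difluoromethyl member is early. Where does the step end? The reaction energy in electronic energy between the separate, relaxed molecules of the two sides at ωB97M-V/def2-TZVP//B3LYP-D3(BJ)/def2-SVP in the gas phase for the difluoromethyl member, -38.6 kcal/mol, is lower than that for the 2-chlorophenyl member, -29.5 kcal/mol. And the barriers with the method that made the geometries? The barrier in electronic energy above the separated molecules at B3LYP-D3(BJ)/def2-SVP in the gas phase for the 2-chlorophenyl member, 13.5 kcal/mol, is higher than that for the difluoromethyl member, 9.0 kcal/mol.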